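Rings first: an oxazole carrying a tert-butyl group and a thiazole, tied together by a methylene and a sulfur in a row. `c1(C(C)(C)C)cnc(o1)CSc1s[c:7]([N:3]([CH3:1])[C:4]([CH:2](C)C)=[O:6])[n:5]c1` Thiazole carbon C7 sits between ring nitrogen N5 and the ring sulfur, and it is bonded to N3. N3 also holds methyl C1 and carbonyl carbon C4, which bears O6 and the isopropyl group through its methine C2. The moving part is C4-N3. No bond forms or breaks: this is a turn around the carbon-nitrogen bond of an N-aryl amide. The drawing stays the same from start to end, and the whole question is the arrangement around N3. A neural network potential named OrbMol v2 supplied the structures and energies.

A forecaster, given the kind of step, the drawing and a short note on the start but no number, reasoned first that the electron-poor thiazole drew on the N3 lone pair and weakened the amide double-bond character, and that the saddle gained further from full conjugation of that lone pair with the ring, both pulling the barrier below that of a simple dialkyl amide. Against that, it judged the start unusually well stabilised, with C7 on the O6 side, the ring lying flat and its sulfur near O6 in an attractive contact, while methyl C1 sat tolerably beside C2. It therefore settled on a barrier only partly reduced from the dialkyl case. For the end it pictured C1 beside O6 and the ring facing the isopropyl group, with the sulfur contact gone and the ring twisting or straining against C2, softened a little by N5 pointing toward the C2 hydrogen. Anilide-type amides often favoured that arrangement, it recalled, but it reasoned that the sulfur contact reversed the preference and placed the end above the start. At the saddle it pictured C4-N3 losing its partial double-bond character and stretching.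

Then the calculation. OrbMol v2 mimics ωB97M-V in def2-TZVPD. On to the energies. The scale is gas-phase electronic energy, from the first minimum, if nothing else is said. The turn costs an 11.2 kcal/mol barrier in electronic energy. One initial conformer underlies the barrier. Alongside it stands a barrier of 10.4 kcal/mol in free energy (298 K, one atmosphere, Grimme's treatment of low modes). Counted from the start, the final form is 2.0 kcal/mol higher in electronic energy. The free energy of the step at 298 K comes to 0.7 kcal/mol. That leaves 9.2 kcal/mol in electronic energy for the reverse step.

Geometry next. C7 and C1 trade places: C7 is on the side of O6 before the turn, C1 after the turn. The torsion O6-C4-N3-C1 is about -175° before the turn, 84° at the transition state and about 10° after the turn, and before the turn the torsion O6-C4-N3-C7 is about 5°, at the saddle point -58°, after the turn about -170°. At the saddle point both groups on N3 lean toward O6, one on each face of the carbonyl plane. C4-N3 measures 1.45 Å at the saddle point, against 1.38 Å before the turn and 1.39 Å after the turn. Before the turn C4-O6 is 1.22 Å, at the transition state 1.20 Å, after the turn 1.21 Å. The angle sum at N3 goes from 360° before the turn to about 350° at the transition state and to 360° after the turn. Just one of the two paths over the top was computed. C2-C4 turns as well on the way, and the group joined through N3-C7 turns as well. Before the turn the twist about N3-C7 (zero when flat) is about 5°, at the saddle point about 25°, after the turn about 40°.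

Now the verdicts. On the barrier in electronic energy the forecaster named 13.5 kcal/mol, which is 2.3 kcal/mol too high. For the end minus the start in electronic energy the guess was 2.5 kcal/mol, 0.5 kcal/mol too high. For the axis at the saddle point the guess, 1.45 Å, equals what was computed.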